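I start with the drawn structures. The dipole is `C[C:7]#[N+:4][O-:6]`: a methyl group sits on C7, N4 carries the positive charge, O6 the negative one. The alkene partner is `O=C1CCC[CH:8]=[C:1]1F`. C1 carries the fluorine and sits next to the ketone carbon. C8 carries a hydrogen and a ring methylene group. C7-C1 forms and O6-C8 forms, so a new ring closes onto the six-membered one and gives `CC1=NO[C@@H]2CCCC(=O)[C@]12F`.

What would one expect for the height of the climb? The forecaster reasoned that conjugation with the ketone would help the alkene take up the carbon end of the dipole. Against this, it reasoned that C1 would end up with four non-hydrogen neighbours and that the ring would have to twist. Fluorine was thought to make bending at C1 costlier. The forecaster concluded that the barrier should lie somewhat above that of an unhindered case. For the reaction energy, the forecaster argued that two pi bonds would be traded for two sigma bonds and that the charge separation would vanish. It expected the new fused rings and the lost conjugation to take some of this back.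

Now I need a convention: energies are given in electronic energy at ωB97M-V/def2-TZVP//B3LYP-D3(BJ)/def2-SVP in the gas phase, unless something else is named, and a barrier is counted from the separated molecules. For the saddle point I get a barrier of 10.8 kcal/mol in electronic energy above the separated molecules at ωB97M-V/def2-TZVP//B3LYP-D3(BJ)/def2-SVP in the gas phase. On the height: the blind forecast of 15.0 kcal/mol for the barrier in electronic energy above the separated molecules at ωB97M-V/def2-TZVP//B3LYP-D3(BJ)/def2-SVP in the gas phase was 4.2 kcal/mol too high. The product side comes with a reaction energy in electronic energy between the separate, relaxed molecules of the two sides at ωB97M-V/def2-TZVP//B3LYP-D3(BJ)/def2-SVP in the gas phase that comes to -45.2 kcal/mol. The blind forecast of -42.0 kcal/mol for the reaction energy in electronic energy between the separate, relaxed molecules of the two sides at ωB97M-V/def2-TZVP//B3LYP-D3(BJ)/def2-SVP in the gas phase was 3.2 kcal/mol too high.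

Next, the kind of energy. With zero-point energy I find a barrier of 11.5 kcal/mol in electronic energy with zero-point energy above the separated molecules at ωB97M-V/def2-TZVP//B3LYP-D3(BJ)/def2-SVP in the gas phase. The enthalpy version is a barrier of 10.9 kcal/mol in enthalpy above the separated molecules at ωB97M-V/def2-TZVP//B3LYP-D3(BJ)/def2-SVP in the gas phase. The free energy of activation is the free energy of the saddle point minus that of the chosen starting point, thermal and entropy terms included. In harmonic form that is a barrier of 23.4 kcal/mol in free energy (harmonic, 1 atm) above the separated molecules at ωB97M-V/def2-TZVP//B3LYP-D3(BJ)/def2-SVP in the gas phase. I change the treatment of the low modes and the standard state and arrive at a barrier of 22.0 kcal/mol in free energy (low modes after Grimme, 1 M) above the separated molecules at ωB97M-V/def2-TZVP//B3LYP-D3(BJ)/def2-SVP in the gas phase.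

Last, the starting point of the count. The two partners form a complex, and from there the same saddle point means a barrier of 19.6 kcal/mol in electronic energy above the complex of the two partners at ωB97M-V/def2-TZVP//B3LYP-D3(BJ)/def2-SVP in the gas phase.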